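In `C[C:5]1(C)NC(N)[C:4]1=O` the reacting carbons C4 and C5 are neighbours in a four-membered ring that also holds a nitrogen and a carbon bearing an amino group. C4 is the carbonyl carbon of the ring. C5 carries two methyl groups and is bonded to the ring nitrogen. The partner is water, `[OH2:1]`, with O1 and H1 as its reacting atoms. The product `C[CH:5](C)NC(N)[C:4](=O)[OH:1]` is an open chain with a carboxylic acid group at C4 and an isopropyl group on nitrogen. Reading the two sides against each other, C4-O1 forms and C5-H1 forms, while O1-H1 breaks and C5-C4 breaks. At the saddle point the reacting atoms O1, H1, C5 and C4 form a ring of four atoms.

The saddle point and the minima on both sides were optimised at B3LYP-D3(BJ)/def2-SVP in the gas phase; the other levels considered are single points on those geometries. Two questions are open. How high is the barrier for this addition of water across C5-C4? And how far does the number differ among the levels applied to this one case?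

A convention is needed for the energies: unless something else is named, an energy here is an electronic energy at B3LYP-D3(BJ)/def2-SVP in the gas phase, and a barrier is counted from the separated molecules. For the opening of the ring by water, on the geometries optimised at B3LYP-D3(BJ)/def2-SVP, the saddle point's and those of the minima on both sides, the barrier in electronic energy above the separated molecules in the gas phase comes to 43.0 kcal/mol at B3LYP-D3(BJ)/def2-SVP, 47.2 kcal/mol at B3LYP/def2-SVP and 54.5 kcal/mol at M06-2X/def2-TZVP.

The differences can then be stated against the level of the geometries, in the same order of levels. For the variant of the same name that lacks the added term, set against B3LYP-D3(BJ)/def2-SVP, B3LYP/def2-SVP//B3LYP-D3(BJ)/def2-SVP raises the barrier, counted from the separated molecules, by 4.2 kcal/mol, both in electronic energy in the gas phase. For the remaining level, set against B3LYP-D3(BJ)/def2-SVP, M06-2X/def2-TZVP//B3LYP-D3(BJ)/def2-SVP raises the barrier, counted from the separated molecules, by 11.6 kcal/mol, both in electronic energy in the gas phase.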